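Two bonds have to be made in `C[c:6]1o[c:1](C)[cH:3][cH:4]1.Clc1ccccc1[CH:5]=[O:2]>>C[C@:6]12O[C@:1](C)([CH:3]=[CH:4]1)[O:2][C@@H:5]2c1ccccc1Cl`: C6-C5 and C1-O2. C6 and C1 are the two carbons of the five-membered ring of `Cc1ccc(C)o1` that carry the methyl groups, and the ring oxygen stands between them. C5 and O2 are the carbon and the oxygen of the aldehyde group of `O=Cc1ccccc1Cl`, whose benzene ring carries a chlorine next to that group.

What else must change in the drawing? C5-O2 drops to a single bond. C6-C4 and C3-C1 each drop to a single bond as well. C4-C3 rises to a double bond. The ring oxygen stays bonded to both C6 and C1, so the product `C[C@]12C=C[C@](C)(O1)[C@@H](c1ccccc1Cl)O2` is bridged. As drawn, from left to right, this step is a hetero-Diels-Alder reaction of a diene with a heterodienophile.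

Where was this path located? The saddle point and the minima on both sides were optimised at B3LYP-D3(BJ)/def2-SVP, and every other level here is a single point on those geometries. At the saddle point the reacting atoms form a ring of six atoms, endo in shape.

How high is the barrier at the geometry's own level? Unless the sentence names something else, read every energy as electronic energy at B3LYP-D3(BJ)/def2-SVP in the gas phase and every barrier as measured from the separated molecules. The step faces a barrier that comes to 18.6 kcal/mol in electronic energy above the separated molecules at B3LYP-D3(BJ)/def2-SVP in the gas phase.

What barrier comes out when the functional stays and the basis set is exchanged? This single point yields a barrier that comes to 18.3 kcal/mol in electronic energy above the separated molecules at B3LYP-D3(BJ)/6-31G(d)//B3LYP-D3(BJ)/def2-SVP in the gas phase.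

And with functional and basis set both exchanged? The calculation arrives at a barrier that comes to 19.1 kcal/mol in electronic energy above the separated molecules at ωB97M-V/def2-TZVP//B3LYP-D3(BJ)/def2-SVP in the gas phase.

How does the product stand against the two starting molecules? The geometry's own level returns a reaction energy of 4.5 kcal/mol in electronic energy between the separate, relaxed molecules of the two sides at B3LYP-D3(BJ)/def2-SVP in the gas phase. The exchanged basis set yields a reaction energy of 3.6 kcal/mol in electronic energy between the separate, relaxed molecules of the two sides at B3LYP-D3(BJ)/6-31G(d)//B3LYP-D3(BJ)/def2-SVP in the gas phase. The exchange of both brings a reaction energy of -1.2 kcal/mol in electronic energy between the separate, relaxed molecules of the two sides at ωB97M-V/def2-TZVP//B3LYP-D3(BJ)/def2-SVP in the gas phase.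

One question remains: how far does each barrier stand from the value at the geometry's own level? For the exchanged basis set, going from B3LYP-D3(BJ)/def2-SVP to B3LYP-D3(BJ)/6-31G(d)//B3LYP-D3(BJ)/def2-SVP, in electronic energy in the gas phase, moves the barrier, counted from the separated molecules, by 0.3 kcal/mol: the two values count as about the same. For the exchange of both, going from B3LYP-D3(BJ)/def2-SVP to ωB97M-V/def2-TZVP//B3LYP-D3(BJ)/def2-SVP, in electronic energy in the gas phase, moves the barrier, counted from the separated molecules, by 0.5 kcal/mol: the two values count as about the same.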